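`Cl[C:3]#[N+:6][O-:8].CC(C)OC(=O)[CH:5]=[CH2:7]`

Two bonds have to be made: C3-C7 forms between the chlorine-bearing carbon of `Cl[C:3]#[N+:6][O-:8]` and the methylene end of `CC(C)OC(=O)[CH:5]=[CH2:7]`, and O8-C5 forms between the oxide oxygen and the alkene carbon that carries the isopropyl ester group. As drawn, no bond breaks outright. The triple bond C3-N6 drops to a double bond, and the alkene bond C7-C5 drops to a single bond. The formal charges on N6 and O8 are gone in the product `CC(C)OC(=O)[C@H:5]1[O:8][N:6]=[C:3](Cl)[CH2:7]1`, a ring of five members in which chlorine stays on C3 and the ester group stays on C5.

At the saddle point the reacting atoms C3, N6, O8, C5 and C7 form a ring of five atoms, and the calculation has the ester carbonyl group as s-cis to the reacting alkene bond. This saddle point and the minima on both sides of it were optimised at B3LYP-D3(BJ)/def2-SVP in the gas phase; every other level enters as a single point on those geometries. How high is the barrier at the geometry's own level, and what do the other levels give for the same step?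

A convention comes before any energy: energies are given in electronic energy at B3LYP-D3(BJ)/def2-SVP in the gas phase, unless something else is named, and a barrier is counted from the separated molecules. For the barrier, the calculation finds that on the geometries optimised at B3LYP-D3(BJ)/def2-SVP, the saddle point's and those of the minima on both sides, the barrier in electronic energy above the separated molecules in the gas phase comes to 1.1 kcal/mol at B3LYP-D3(BJ)/def2-SVP, 6.2 kcal/mol at M06-2X/6-311+G(d,p) and 1.7 kcal/mol at PBE0-D3(BJ)/def2-SVP.

The reaction energies are taken level by level. The geometry's own level gives a reaction energy in electronic energy between the separate, relaxed molecules of the two sides at B3LYP-D3(BJ)/def2-SVP in the gas phase that comes to -50.7 kcal/mol. The first single-point level returns a reaction energy in electronic energy between the separate, relaxed molecules of the two sides at M06-2X/6-311+G(d,p)//B3LYP-D3(BJ)/def2-SVP in the gas phase that comes to -58.0 kcal/mol. The remaining level yields a reaction energy in electronic energy between the separate, relaxed molecules of the two sides at PBE0-D3(BJ)/def2-SVP//B3LYP-D3(BJ)/def2-SVP in the gas phase that comes to -57.4 kcal/mol.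

Which way, and by how much, does each single-point level differ from the geometry's own level in the barrier? Set against B3LYP-D3(BJ)/def2-SVP, M06-2X/6-311+G(d,p)//B3LYP-D3(BJ)/def2-SVP raises the barrier, counted from the separated molecules, by 5.1 kcal/mol, both in electronic energy in the gas phase. Set against B3LYP-D3(BJ)/def2-SVP, PBE0-D3(BJ)/def2-SVP//B3LYP-D3(BJ)/def2-SVP moves the barrier, counted from the separated molecules, by 0.6 kcal/mol, which counts as about the same, both in electronic energy in the gas phase.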